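`Clc1cccc([C:2]#[N+:5][O-:4])c1.C1CC1[C:7]#[CH:6]`

Can you take me through this ring closure, bond by bond?

Gladly. We start with the ring of five atoms in which the bonds change, C2, N5, O4, C7 and C6, in the reaction as drawn: `Clc1cccc([C:2]#[N+:5][O-:4])c1.C1CC1[C:7]#[CH:6]>>Clc1cccc(-[c:2]2[n:5][o:4][c:7](C3CC3)[cH:6]2)c1`. As drawn, from left to right, this step is a 1,3-dipolar cycloaddition of a nitrile oxide to an alkyne.

Take the two molecules one at a time. In `Clc1cccc([C:2]#[N+:5][O-:4])c1` the atoms C2, N5 and O4 stand in a row: C2 carries the chlorinated benzene ring and has a triple bond to N5, N5 bears the formal positive charge, and O4 bears the formal negative charge. In `C1CC1[C:7]#[CH:6]` a triple bond joins C7 and C6: C7 carries the cyclopropyl ring, and C6 is the terminal carbon with its hydrogen.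

Now read across to `Clc1cccc(-[c:2]2[n:5][o:4][c:7](C3CC3)[cH:6]2)c1`. C2 is joined to C6 and O4 is joined to C7, so a ring closes. Two bonds form, C2-C6 and O4-C7. The new ring of the product holds five atoms, in the order C2, N5, O4, C7, C6. C2-N5 and C6-C7 are drawn triple on the left, and on the right each is a bond of that ring.

What stays open is how the path runs from one side to the other. We need two conventions for that. Energies are given in electronic energy at B3LYP-D3(BJ)/def2-SVP in the gas phase and a barrier is counted from the complex of the two partners, unless something else is named. Likewise, charges are IAO charges and bond orders are Wiberg bond orders in the IAO basis.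

Keep your eye on the two new bonds, C2-C6 and O4-C7. In the calculation, 2% of the way along the stretch of the path in which the bonds change, the electronic energy at B3LYP-D3(BJ)/def2-SVP in the gas phase lies 14.5 kcal/mol above the complex of the two partners; C2-C6 measures 2.47 Å (bond order 0.08), O4-C7 measures 2.62 Å (0.06).

How high is the barrier? The computed path carries a barrier of 18.1 kcal/mol above the complex of the two partners, in electronic energy at B3LYP-D3(BJ)/def2-SVP in the gas phase. Beside it stands a barrier of 20.5 kcal/mol above the complex of the two partners, in electronic energy at ωB97M-V/def2-TZVP//B3LYP-D3(BJ)/def2-SVP in the gas phase.

Where does the transition state lie? The transition state is reached at 21% of the stretch of the path in which the bonds change. At that saddle point, judged by how far the bond changes have come at the transition state, 18% on average (under 40% early, over 60% late), the transition state is early; the per cent of the stretch says where it lies on the way, which is another measure.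

Do the two new bonds change together or one after the other? Along the path C2-C6 changes before O4-C7. Each of the two has its own midpoint on the stretch: C2-C6 reaches half of its change at 40% of the stretch of the path in which the bonds change, and O4-C7 reaches half of its change at 59% of that stretch. The path runs in one stage.

Return now to C2-C6 and O4-C7. Next along the path, 76% of the way along the stretch of the path in which the bonds change, the electronic energy at B3LYP-D3(BJ)/def2-SVP in the gas phase lies 30.8 kcal/mol below the complex of the two partners; C2-C6 measures 1.53 Å (bond order 1.07), O4-C7 measures 1.83 Å (0.76). The point at 76% of that stretch is not the path's end: its energy stands 43.8 kcal/mol above the minimum at the product end of the path. The calculation gives a reaction energy of -74.6 kcal/mol between the minima at the two ends of the path, in electronic energy at B3LYP-D3(BJ)/def2-SVP in the gas phase.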